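`COC(=O)[N-:1]/[N+:8](C)=[N:5]/C.c1coc([C:4]#[CH:3])c1`

Five atoms make up the ring where the bonds change: N1, N8 and N5 of the dipole, C4 and C3 of the alkyne. The dipole is `COC(=O)[N-:1]/[N+:8](C)=[N:5]/C`, an open chain of three nitrogens. N1 carries the formal negative charge and the methoxycarbonyl group, with the carbonyl carbon bonded straight to N1. N8, the middle nitrogen, carries the formal positive charge and a methyl group, and it is double-bonded to N5, which has a methyl group of its own. The alkyne is `c1coc([C:4]#[CH:3])c1`, a terminal one: C3 has a hydrogen, and C4 is bonded to the ring carbon next to the oxygen of a furan. The product to keep in view is `COC(=O)[N:1]1[N:8](C)[N:5](C)[C:4](c2ccco2)=[CH:3]1`. N5-C4 forms and N1-C3 forms, closing a five-membered ring, while N5-N8 drops to a single bond and C4-C3 drops to a double bond. The new ring carries no formal charge; C4 now bears N5 and the furan ring, and C3 bears N1 and its hydrogen.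

Of this reaction's class 46 reactions are computed by us and summarised on a card (the numbers of one class's reactions, counted together); each is, as drawn, a 1,3-dipolar cycloaddition of an azimine to an alkyne; they all pair an azimine that bears methyl groups on its middle nitrogen and one end nitrogen and a group on the other, with a terminal alkyne; for each the path counted is the one that bonds the substituted carbon of the alkyne to the methyl-bearing end nitrogen of the dipole; in all they have 15 to 19 non-hydrogen atoms. Measured from the separated molecules, every barrier here is an electronic energy at ωB97M-V/def2-TZVP//B3LYP-D3(BJ)/def2-SVP in the gas phase. The barriers on the card centre on a median of 13.3 kcal/mol and, for eight of ten, stay between 10.8 kcal/mol and 17.9 kcal/mol. As an estimate for a member left out, the median of the others has a mean absolute error of 2.4 kcal/mol; for 48% of the members it lies within two kcal/mol. This reaction's own estimate, made without it, is 13.3 kcal/mol. For this reaction the calculation gives a barrier of 10.1 kcal/mol. Among the card's barriers this one lies under the lower end of the span that holds eight of ten. Estimate and calculation lie 3.2 kcal/mol apart, the estimate too high; on the mean the card errs by 2.4 kcal/mol, so this miss is the larger. At the saddle point, eight of ten of the card's reactions show N5-C4 at 2.08 Å to 2.27 Å; estimate 2.13 Å, calculation 2.28 Å; eight of ten of the card's reactions show N1-C3 at 2.05 Å to 2.25 Å; estimate 2.16 Å, calculation 2.05 Å. To within 0.03 Å the estimate makes the two forming bonds equally long, whereas the calculation has N5-C4 as the longer.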